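Which bonds have to be made and broken in `COC(=O)c1cc[c:7]([N+:3]#[C-:4])cc1>>COC(=O)c1cc[c:7]([C:4]#[N:3])cc1`, and where does this step stand in its class? As drawn, from left to right, this step is a rearrangement of an isocyanide to a nitrile. The bond to be made is C7-C4, and the bond to be broken is C7-N3. The reactant, `[C-:4]#[N+:3][c:7]1ccc(C(=O)OC)cc1`, is a methyl ester of benzoic acid with an isocyano group on the ring, para to the ester group. The product, `COC(=O)c1cc[c:7]([C:4]#[N:3])cc1`, is a methyl ester of benzoic acid with a cyano group at that ring position. C7 is the ring carbon that carries this group in each structure, and its two ring neighbours each bear one hydrogen. On the reactant side, the ring is bonded through N3: this nitrogen stands between C7 and C4, is joined to C4 by a triple bond and carries a formal positive charge. C4 is the terminal atom there and carries a formal negative charge. On the product side, the ring is bonded through C4: this carbon stands between C7 and N3 and is joined to N3 by a triple bond. N3 is the terminal atom there, and neither atom carries a formal charge. Each reaction energy is taken between the reactant and the product, each at its lowest located minimum; all energies are electronic energies in the gas phase; one set of geometries, optimised at B3LYP-D3(BJ)/def2-SVP, serves both levels. From B3LYP-D3(BJ)/def2-SVP to B3LYP-D3(BJ)/def2-TZVP this step's reaction energy goes from -18.9 kcal/mol to -20.4 kcal/mol; the shift is -1.5 kcal/mol. Among the 192 steps counted for this class, the same change of level shifts the reaction energy by -1.6 kcal/mol in the median, by -1.7 kcal/mol to -1.3 kcal/mol in eight of ten; this step is among those counted and lies inside that span. As to a further step of the class, take 1.6 kcal/mol off its reaction energy at B3LYP-D3(BJ)/def2-SVP to estimate the one at B3LYP-D3(BJ)/def2-TZVP, allowing 0.3 kcal/mol (how far the span above reaches from its median); the margin is on the shift between the two levels alone, not on how accurate either level is. Applied to this step, the rule turns -18.9 kcal/mol into -20.5 kcal/mol (less 1.6 kcal/mol), against -20.4 kcal/mol at B3LYP-D3(BJ)/def2-TZVP; the difference, 0.1 kcal/mol, is inside the margin.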